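`C[c:4]1[n:3][n:1][n:5](-c2cccc(-c3ccco3)c2)[n:6]1`

The bonds to account for are C4-N3, N5-N1, C4-N6 and N1-N3, and all four lie in this reaction: `C[c:4]1[n:3][n:1][n:5](-c2cccc(-c3ccco3)c2)[n:6]1>>C[C:4]#[N+:6][N-:5]c1cccc(-c2ccco2)c1.[N:3]#[N:1]`. The step drawn here, read from left to right, is a loss of dinitrogen from a 2,5-disubstituted tetrazole to a nitrile imine.

The reactant `C[c:4]1[n:3][n:1][n:5](-c2cccc(-c3ccco3)c2)[n:6]1` is built on a five-membered ring of one carbon and four nitrogens. Going round the ring from the carbon, the atoms are C4, N3, N1, N5 and N6. C4 carries a methyl group. N5 carries an aryl group: a benzene ring with a furan ring attached at the meta position relative to N5. The furan ring is joined through the carbon next to its oxygen. N3, N1 and N6 carry no substituent, and the reactant as drawn has no formal charges. On the ring, N6 stands between the two substituted atoms, C4 and N5, while N3 and N1 form the other path between them.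

Two bonds break: C4-N3 and N5-N1. No bond forms between atoms that were apart in the reactant. The ring opens at those two places, and N3 and N1 leave as `[N:3]#[N:1]`, with N1-N3 drawn as a triple bond. The other fragment is `C[C:4]#[N+:6][N-:5]c1cccc(-c2ccco2)c1`, an open chain running from C4 through N6 to N5. C4-N6 is drawn there as a triple bond, and C4 still bears the methyl group. N6 now bears a formal positive charge. N5 now bears a formal negative charge and keeps the aryl group, whose benzene and furan rings are drawn the same on both sides of the arrow.

Barriers from the minimum at the reactant end of the path, in electronic energy, in the gas phase, on geometries optimised at B3LYP-D3(BJ)/def2-SVP. Between M06-2X/def2-TZVP and ωB97M-V/def2-TZVP this step's barrier moves by +1.3 kcal/mol: from 45.6 kcal/mol to 46.9 kcal/mol. The 40 steps of its class computed alike show +1.3 kcal/mol in the median for that change, eight of ten between +0.4 kcal/mol and +1.5 kcal/mol: this step lies inside that span. Add the class's median to a barrier at M06-2X/def2-TZVP: in eight of ten or more of these steps the sum lay within 0.9 kcal/mol of the barrier at ωB97M-V/def2-TZVP; on a next step of the class allow for as much. Held against this step: the sum, 46.9 kcal/mol, lies 0.0 kcal/mol from the barrier at ωB97M-V/def2-TZVP, 46.9 kcal/mol: inside the allowance.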